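How high is the barrier of the step `CCC(=O)[N-:4][N+:8](C)=[CH2:9].CC(=O)O[CH:2]=[CH2:5]>>CCC(=O)[N:4]1[N:8](C)[CH2:9][CH2:5][C@H:2]1OC(C)=O`, how long are its two forming bonds at the transition state, and where along the path does that transition state stand?

What the forecaster could see were the structures, the bonds that change, the level, the medium and the question asked. Every number of the calculation stayed hidden from it. As drawn, from left to right, this step is a 1,3-dipolar cycloaddition of an azomethine imine to an alkene. Partner A is `[CH2:9]=[N+:8](C)[N-:4]C(=O)CC`, which bears N4, N8 and C9, and partner B is `[CH2:5]=[CH:2]OC(C)=O`, which bears C2 and C5.

Start with the drawing. In partner A the three atoms N4, N8 and C9 form a chain with N8 in the middle. N8 carries a methyl group and a formal positive charge, and it is doubly bonded to the methylene carbon C9. N4 carries a formal negative charge and an acyl group. In partner B the carbon C2 bears the acetoxy group and is doubly bonded to the terminal carbon C5. Two bonds form, C9-C5 and N4-C2. C9-N8 drops to a single bond, and C5-C2 drops to a single bond as well. The product `CCC(=O)[N:4]1[C@H:2](OC(C)=O)[CH2:5][CH2:9][N:8]1C` holds a five-membered ring. In that product the acetoxy group sits on the ring carbon C2, which is bonded to N4.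

The forecaster reasoned from the substituents. It reasoned that the acyl group on N4 would pull electron density from the dipole and make C9 the electrophilic end. It reasoned that the acetoxy oxygen would donate into the double bond and make C5 the nucleophilic end. C2 should be the site best able to carry positive character. The forecaster concluded that the natural pairing would join C9 with C5 ahead of the other bond. It expected the oxygen on C2 to stabilise a partial charge at that carbon. N4 was expected to lag behind. A clearly asynchronous transition state should result, with C9-C5 well advanced and N4-C2 still long. For the barrier, the forecaster judged that the acyl activation of the dipole and the oxygen donation of the alkene would match reasonably. It assumed that a dipole of this kind would react readily with such an alkene. Finally, the forecaster concluded that a transition state with C9-C5 substantially formed and N4-C2 only beginning would be central.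

The calculation can now answer each of these items in turn. Here the level is B3LYP-D3(BJ)/def2-TZVP//B3LYP-D3(BJ)/def2-SVP in the gas phase, energies are told in electronic energy and a barrier is measured from the separated molecules, save where something else is named. This step's numbers are for its endo transition state.

The frontier orbitals of the separate partners come in here. Partner A has the HOMO of partner A at -6.0 eV at B3LYP-D3(BJ)/def2-SVP and the LUMO of partner A at -1.7 eV at B3LYP-D3(BJ)/def2-SVP. Partner B has the HOMO of partner B at -7.0 eV at B3LYP-D3(BJ)/def2-SVP and the LUMO of partner B at -0.5 eV at B3LYP-D3(BJ)/def2-SVP. Across the two partners, the gap from the HOMO of partner B to the LUMO of partner A at B3LYP-D3(BJ)/def2-SVP, 5.3 eV, is smaller than the gap from the HOMO of partner A to the LUMO of partner B at B3LYP-D3(BJ)/def2-SVP, 5.6 eV.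

Now the path itself, and the height of its saddle point. The path has a single stage, and the saddle point on it has a single imaginary frequency of 362i cm-1. Reaching this saddle point from the two partners takes a barrier that comes to 11.8 kcal/mol above the separated molecules, in electronic energy at B3LYP-D3(BJ)/def2-TZVP//B3LYP-D3(BJ)/def2-SVP in the gas phase. The blind forecast of 16.0 kcal/mol for the barrier in electronic energy above the separated molecules at B3LYP-D3(BJ)/def2-TZVP//B3LYP-D3(BJ)/def2-SVP in the gas phase proved 4.2 kcal/mol too high. Across the whole step, the balance comes out as a reaction energy that comes to -42.7 kcal/mol between the separate, relaxed molecules of the two sides, in electronic energy at B3LYP-D3(BJ)/def2-TZVP//B3LYP-D3(BJ)/def2-SVP in the gas phase.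

The next question is the geometry of the saddle point, one forming bond at a time. The carbon-carbon contact between the two termini shows a C9-C5 distance of 2.17 Å at the transition state. The forecast of 2.15 Å for C9-C5 proved 0.02 Å too short, which counts as a hit. The nitrogen-carbon contact in the optimised structure has an N4-C2 distance of 2.31 Å. The forecast of 2.55 Å for N4-C2 proved 0.24 Å too long. Past the saddle point, the finished ring has a C9-C5 distance of 1.54 Å at the product end of the path and an N4-C2 distance of 1.45 Å.

What remains is how far the bonding has travelled at the saddle point. Charges are IAO charges and bond orders are Wiberg bond orders in the IAO basis, at B3LYP-D3(BJ)/def2-SVP. The two forming bonds carry a bond order of 0.39 for C9-C5 at the transition state and a bond order of 0.26 for N4-C2. The two bonds drawn double in the partners stand at a bond order of 1.40 for C9-N8 and a bond order of 1.52 for C5-C2. The motion across the saddle point divides as follows in the calculation: of the stretching of the two forming bonds in the imaginary mode, C9-C5 makes up 77%, and of the stretching of the two forming bonds in the imaginary mode, N4-C2 makes up 23%. Measured along the bond orders, C9-C5 has covered 38% of the way to its product bond order at the transition state, and N4-C2 has covered 25% of the way to its product bond order. On average the two forming bonds stand at 32% of their change in bond order, with a synchronicity of 0.80 at the transition state. The blind forecast that the transition state would be central does not hold: the transition state is early. On the same geometries the more reliable ωB97M-V/def2-TZVP gives this step a reaction energy of -53.4 kcal/mol.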